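Bonds to be made and broken across `CC(C)C[CH2:9][c:2]1[n:7][o:6][c:8](=O)[o:1]1>>CC(C)C[CH2:9][N:7]=[C:2]=[O:1].O=[C:8]=[O:6]`: C9-N7 is new, and C9-C2, N7-O6 and C8-O1 are gone. As drawn, from left to right, this step is a loss of carbon dioxide from a dioxazolone to an isocyanate (the Lossen type). On the left stands one molecule, a five-membered ring with a side chain. Its ring atoms run C2, N7, O6, C8, O1 and back to C2, and C8 carries a carbonyl oxygen. The side chain hangs on C2 through C9, a methylene carbon; beyond C9 come a second methylene and then a carbon with two methyl groups. On the right stand two molecules. One is the isocyanate `CC(C)C[CH2:9][N:7]=[C:2]=[O:1]`, a chain of C9, N7, C2 and O1 with the alkyl group now on nitrogen. The other is carbon dioxide, `O=[C:8]=[O:6]`, with C8 between O6 and the carbonyl oxygen. C9 passes from C2 to N7, its neighbour in the ring. C2-O1 rises to a double bond in the isocyanate, and O6-C8 rises to a double bond in carbon dioxide. Breaking N7-O6 and C8-O1 parts the ring into two fragments: C2, N7 and O1 on one side, C8 and O6 on the other. All energies are electronic energies in the gas phase; by reaction energy is meant the difference between the separate, relaxed molecules of the two sides; both levels are run on one set of geometries, from B3LYP-D3(BJ)/def2-SVP. From B3LYP-D3(BJ)/def2-SVP to B3LYP-D3(BJ)/def2-TZVP this step's reaction energy goes from -38.7 kcal/mol to -42.8 kcal/mol: the reaction energy shifts by -4.1 kcal/mol. Within the class, over 256 counted steps, the median shift is -3.9 kcal/mol and eight of ten fall between -4.5 kcal/mol and -3.5 kcal/mol; among those counted, this step lies inside that span. On a further step of the class, the reaction energy at B3LYP-D3(BJ)/def2-TZVP is estimated as the one at B3LYP-D3(BJ)/def2-SVP less 3.9 kcal/mol, give or take 0.6 kcal/mol (how far that span reaches from its median); the margin is on the shift between the two levels alone, not on how accurate either level is. Worked on this step, -38.7 kcal/mol less 3.9 kcal/mol makes -42.6 kcal/mol; the value computed at B3LYP-D3(BJ)/def2-TZVP is -42.8 kcal/mol, a gap of 0.2 kcal/mol, inside the margin.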